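`Fc1ccccc1[C:10]([CH:4]=[C:6]=[O:8])=[O:5].FC(F)(F)[CH:7]=[O:9]`

The ketone carbon C10 carries a fluorophenyl ring and the oxygen O5. Its other neighbour is C4, a carbon with one hydrogen that is double-bonded to the ketene carbon C6, and C6 carries the terminal oxygen O8. In the partner, the aldehyde carbon C7 carries one hydrogen and a trifluoromethyl group and is double-bonded to O9. The reaction as drawn is `Fc1ccccc1[C:10]([CH:4]=[C:6]=[O:8])=[O:5].FC(F)(F)[CH:7]=[O:9]>>Fc1ccccc1[C:10]1=[CH:4][C:6](=[O:8])[O:9][C@@H:7](C(F)(F)F)[O:5]1`. The step drawn here, read from left to right, is a [4+2] cycloaddition of an alpha-oxoketene with a carbonyl compound to a 1,3-dioxin-4-one. Two bonds form, O5-C7 and C6-O9. The product holds a six-membered ring. In the drawing, C7-O9 drops to a single bond, O5-C10 drops to a single bond, C4-C6 drops to a single bond, and C10-C4 rises to a double bond.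

From the structures one would expect C6 to be the most electrophilic site and the ketone oxygen O5 to be only a weak nucleophile. The trifluoromethyl group should make C7 strongly electrophilic, and the forecaster took O9 to remain a reasonable nucleophile, which is probably mistaken, since the same group should make that oxygen a poor one. The forecaster reasoned that O9 would attack C6 first and that O5 would close onto C7 only afterwards. The forecaster concluded that the path would run in two stages. The forecaster judged that the transition state would be early since only the first bond would be substantially made there. The forecaster reasoned that addition to a ketene carbon would hardly distort either partner, and it concluded that the step should be facile.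

Energies are given in electronic energy at B3LYP-D3(BJ)/def2-SVP in the gas phase, unless something else is named, and a barrier is counted from the complex of the two partners. By bond order is meant the Wiberg bond order in the IAO basis, by charge the IAO charge. The atoms to look at are O5 and C7 on one side, C6 and O9 on the other. At 3% of the stretch of the path in which the bonds change the electronic energy at B3LYP-D3(BJ)/def2-SVP in the gas phase is 2.5 kcal/mol above the complex of the two partners, with O5-C7 at 2.23 Å (bond order 0.12), C6-O9 at 2.52 Å (0.04). Where does the transition state lie? The transition state comes at 44% of the stretch of the path in which the bonds change. O5-C7 and C6-O9 are again the bonds to read there. At 44% of the stretch of the path in which the bonds change the electronic energy at B3LYP-D3(BJ)/def2-SVP in the gas phase is 4.7 kcal/mol above the complex of the two partners, with O5-C7 at 1.97 Å (bond order 0.29), C6-O9 at 2.13 Å (0.18). The point at 44% of that stretch is not the path's end: its energy stands 31.2 kcal/mol above the minimum at the product end of the path. For the whole step the calculation gives a reaction energy of -26.5 kcal/mol in electronic energy between the minima at the two ends of the path at B3LYP-D3(BJ)/def2-SVP in the gas phase.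

How high is the barrier? The computed profile has a 4.7 kcal/mol barrier in electronic energy above the complex of the two partners at B3LYP-D3(BJ)/def2-SVP in the gas phase, next to an 8.1 kcal/mol barrier in electronic energy above the complex of the two partners at ωB97M-V/def2-TZVP//B3LYP-D3(BJ)/def2-SVP in the gas phase. The blind forecast of 11.0 kcal/mol for the barrier in electronic energy above the complex of the two partners at B3LYP-D3(BJ)/def2-SVP in the gas phase was 6.3 kcal/mol too high. On the place of the saddle point, the blind forecast that the transition state would be early holds: judged by how far the bond changes have come, the transition state is early. Which of the two new bonds changes first? The forecast that C6-O9 would change before O5-C7 along the path has the numbers leaning against it: they put O5-C7 ahead, though not by enough on every measure for a firm call. The forecast that the path would run in two stages does not hold: the path runs in one stage.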